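What did the forecaster have in hand? Only the drawn structures, the list of bonds that change, and the method to be used; of the energies and distances it saw nothing. The reactant is `C[c:1]1[n:7][nH][c:8](O)[c:4]1N`, a five-membered ring with two adjacent nitrogens, a methyl group on C1, an amino group on C4 and a hydroxyl group on C8. The product is `C[C:1]1=[C:4](N)[C:8]2(O)N[N:7]12`. Reading the two side by side, C8-N7 forms across the ring, and no bond of the drawing is cut. The new bond closes a ring of three atoms, made of C8, N7 and the nitrogen that carries the hydrogen, and it leaves a ring of four atoms, made of C1, C4, C8 and N7, on its other side. In the product C8 has four single bonds.

What has to be known to put a height on this step? The forecaster reasoned that the delocalized ring would have to be given up and that two small rings would appear at once. It reasoned that the amino and hydroxyl groups would do nothing to ease the puckering of the ring. The barrier was therefore expected to stand above those of ordinary pericyclic steps. The forecaster argued that the product should lie high above the reactant, so the transition state should look like the product. It expected the new bond to be more than halfway made there, and it guessed the length of that bond accordingly.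

Now the calculation, question by question. How close have the two atoms come at the saddle point? The geometry shows a C8-N7 distance of 1.88 Å at the transition state, to be held against a C8-N7 distance of 1.44 Å at the product end of the path. How far has the bonding gone? A convention is needed here: bond orders are Wiberg bond orders in the IAO basis and charges are IAO charges. The calculation gives a bond order of 0.43 for C8-N7 at the transition state, and C8-N7 stands at 37% of its change in bond order. Around the ring of four atoms it gives a bond order of 0.93 for C8-C4, a bond order of 1.61 for C4-C1 and a bond order of 1.12 for C1-N7. Does charge move between the two ends of the new bond? At the start the calculation finds C8 with a charge of 0.27 e at the reactant end of the path and N7 with a charge of -0.28 e; at the saddle point it finds C8 with a charge of 0.45 e at the transition state and N7 with a charge of -0.42 e. Do the changes come in separate phases? According to the calculation, along the path the bonds change in one stage.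

How high is the climb? A second convention comes in: unless something else is named, an energy here is an electronic energy at B3LYP-D3(BJ)/def2-SVP in the gas phase, and a barrier is counted from the minimum at the reactant end of the path. According to the calculation, the same saddle point gives a barrier in electronic energy above the minimum at the reactant end of the path in the gas phase of 97.4 kcal/mol at M06-2X/def2-TZVP, 95.3 kcal/mol at ωB97M-V/def2-TZVP and 100.2 kcal/mol at B3LYP-D3(BJ)/def2-SVP. And where does the path end? The calculation gives a reaction energy of 77.8 kcal/mol in electronic energy between the minima at the two ends of the path at B3LYP-D3(BJ)/def2-SVP in the gas phase.

That leaves the three commitments, taken one at a time. On the distance: the blind forecast of 1.85 Å for C8-N7 at the transition state came out 0.03 Å too short, which counts as a hit. On the place of the saddle point along the path: the blind forecast that the transition state would be late does not hold: this is an early transition state. On the height: the blind forecast of 72.0 kcal/mol for the barrier in electronic energy above the minimum at the reactant end of the path at B3LYP-D3(BJ)/def2-SVP in the gas phase came out 28.2 kcal/mol too low.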